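Let us begin with what the forecaster had on the board and what it lacked. It had the two drawn molecules, the product, the list of bonds that change, and the method to be used. It had no energy, no length and no bond order from any calculation.

Here are the structures: partner A is `N[C:6](=[O:7])O`, which bears C6 and O7, and partner B is `C=[CH:3][OH:2]`, which bears O2 and C3. In the product `C=[CH:3][O:7][C:6](N)(O)[OH:2]` the oxygen O7 sits on the vinyl carbon C3, and the hydroxyl oxygen O2 sits on C6. Reading the drawings, C6-O2 forms, O7-C3 forms and C3-O2 breaks. The double bond C6-O7 drops to a single bond. The four atoms C3, O2, C6 and O7 have to meet, and they close a ring of four atoms at the transition state.

Now the reasoning from the structures alone. The forecaster thought that neither molecule was prepared for such an exchange. It reasoned that the amino and hydroxyl groups on C6 would steady the carbonyl group, so that C6 should be reluctant to take a fourth substituent and O7 should attack only weakly. The forecaster judged that the hydroxyl group on C3 would be a poor leaving group. It argued that a four-centre exchange would suffer from poor overlap and would have no proton relay to help, so a high barrier was expected. The forecaster assumed that the product would not be strongly favoured, and it inferred that new bonding to C3 should already count for much at the top. From this it concluded that the transition state should be late. The breaking bond was expected to be stretched beyond an ordinary single bond, and the forming bond to C3 was expected to be still long but engaged.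

We turn to the optimised saddle point and start with geometry. On the forming side we find O7-C3 at 1.70 Å at the transition state, against O7-C3 at 1.36 Å at the product end of the path. The blind forecast of 1.80 Å for O7-C3 at the transition state is 0.10 Å longer than the calculated value and counts as a hit. On the breaking side the structure has C3-O2 at 1.68 Å, and the same bond starts as C3-O2 at 1.35 Å at the reactant end of the path. For this bond, the blind forecast of 1.95 Å for C3-O2 at the transition state is 0.27 Å longer than the calculated value. The remaining new bond appears as C6-O2 at 1.71 Å.

How far have the bonds come? A word on definitions: the bond orders are of Wiberg's kind, in the IAO basis and the charges are IAO charges, at B3LYP-D3(BJ)/def2-SVP. In these terms C6-O2 stands at 52% of its change in bond order at the transition state, and O7-C3 stands at 52% of its change in bond order. C3-O2 stands at 48% of its change in bond order. The carbonyl bond shows a bond order of 1.15 for C6-O7. Across the ring, on average the three forming and breaking bonds stand at 51% of their change in bond order, with a synchronicity of 0.97 at the transition state. As to where the saddle point lies along the way, the blind forecast that the transition state would be late does not hold: the transition state is central.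

What does the motion over the top look like? The saddle point carries a single imaginary frequency of 787i cm-1, and of the stretching of the three forming and breaking bonds in the imaginary mode, C3-O2 makes up 40%. Along the whole route the path runs in one stage.

What remains is the height. Our convention: unless something else is named, an energy here is an electronic energy at ωB97M-V/def2-TZVP on geometries from B3LYP-D3(BJ)/def2-SVP in the gas phase, and a barrier is counted from the separated molecules. The climb comes out as a 73.3 kcal/mol barrier in electronic energy above the separated molecules at ωB97M-V/def2-TZVP//B3LYP-D3(BJ)/def2-SVP in the gas phase. Set beside that number, the blind forecast of 52.0 kcal/mol for the barrier in electronic energy above the separated molecules at ωB97M-V/def2-TZVP//B3LYP-D3(BJ)/def2-SVP in the gas phase lies 21.3 kcal/mol under the calculated value.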